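Start with the drawing: `CC(C)(Br)[C:9]#[CH:2].C1CO[BH:4]O1>>CC(C)(Br)[C:9](=[CH2:2])[B:4]1OCCO1`. C9 is the inner alkyne carbon, and next to it stands a carbon bearing bromine and two methyl groups. C2 is the outer end of the alkyne and carries one hydrogen. B4 is bonded to two ring oxygens and to H4. Partner A is `[CH:2]#[C:9]C(C)(C)Br`, which bears C2 and C9, and partner B is `[BH:4]1OCCO1`, which bears H4 and B4. The step drawn here, read from left to right, is a hydroboration of an alkyne by a free monomeric borane, boron and hydrogen adding to one side over four centres.

As a chemist at the drawing, I can list the bond changes. Two bonds have to form, C9-B4 and C2-H4, and B4-H4 has to break, while C9-C2 goes from triple to double. Boron lands on the inner carbon, beside the bromine-bearing centre, and H4 lands on the outer carbon. Do these changes come in one stage or in several? Which of the two new bonds has come further at the top of the climb? And what does each partner pay to get there?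

Along the path the bonds change in one stage. The saddle point shows lengths of 1.81 Å for C9-B4 and 1.71 Å for C2-H4 and 1.27 Å for B4-H4 at the transition state, and it has a single imaginary frequency of 616i cm-1. For the bond that breaks, the starting point is B4-H4 at 1.20 Å at the reactant end of the path.

How far has each bond come? By bond order is meant the Wiberg bond order in the IAO basis, by charge the IAO charge, at B3LYP-D3(BJ)/def2-SVP. C9-B4 has covered 48% of the way to its product bond order at the transition state. C2-H4 has covered 17% of the way to its product bond order. B4-H4 has covered 31% of the way to its product bond order. Of the two new bonds, at the transition state, C2-H4 is less advanced than C9-B4. The three forming and breaking bonds have made 32% of their change in bond order on average at the transition state, and the transition state is early.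

Which pairing of filled and empty orbitals sits closer? The gap from the HOMO of partner B to the LUMO of partner A at B3LYP-D3(BJ)/def2-SVP, 6.8 eV, is smaller than the gap from the HOMO of partner A to the LUMO of partner B at B3LYP-D3(BJ)/def2-SVP, 8.1 eV.

Now for the energies. The level is ωB97M-V/def2-TZVP//B3LYP-D3(BJ)/def2-SVP in the gas phase, the energies are given in free energy (low modes after Grimme, 1 atm) and a barrier is counted from the complex of the two partners, unless something else is named. What does it cost to bend each partner into shape? The electronic distortion energy of partner A at B3LYP-D3(BJ)/def2-SVP in the gas phase, 7.8 kcal/mol, is smaller than that of partner B, 28.4 kcal/mol. The 7.8 kcal/mol of electronic energy to distort partner A, the 28.4 kcal/mol of electronic energy to distort partner B and the electronic interaction energy of -6.9 kcal/mol between them add up to the barrier of 29.3 kcal/mol in electronic energy above the separated molecules at B3LYP-D3(BJ)/def2-SVP in the gas phase.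

How high is the climb from the complex? The calculation arrives at a barrier that comes to 38.4 kcal/mol in free energy (low modes after Grimme, 1 atm) above the complex of the two partners at ωB97M-V/def2-TZVP//B3LYP-D3(BJ)/def2-SVP in the gas phase. Where does the step end? The path closes with a -40.5 kcal/mol reaction energy in free energy (low modes after Grimme, 1 atm) between the minima at the two ends of the path at ωB97M-V/def2-TZVP//B3LYP-D3(BJ)/def2-SVP in the gas phase.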